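Look at the two molecules as drawn before you think of any energy. The diene `C1CC1/[CH:4]=[CH:7]/[CH:8]=[CH2:2]` carries a cyclopropyl ring on C4, while its other end, C2, is a plain methylene. The second molecule, `O=C[C:9](Br)=[CH2:3]`, has a bromine and an aldehyde group on C9, and C3 is its methylene end. Which bonds must change? C2-C9 forms and C4-C3 forms. C8-C7 rises to a double bond. C2-C8, C7-C4 and C9-C3 each drop to a single bond. The product is `O=C[C@]1(Br)CC=C[C@@H](C2CC2)C1`. The reacting atoms form a ring of six at the transition state, which is exo and has the aldehyde's carbonyl group s-cis to the C9-C3 double bond.

What would you expect for the heights? The forecaster reasoned that the bromine and the aldehyde group should make the alkene a good partner for an alkyl-substituted diene. It reasoned that this pairing should bring the barrier under that of a plain alkene. For the reaction energy, the forecaster argued that trading two pi bonds for two sigma bonds should release a lot of energy. It thought that the loss of conjugation and a quaternary carbon would take a bit of that back.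

Now you need a convention: energies are given in electronic energy at ωB97M-V/def2-TZVP//B3LYP-D3(BJ)/def2-SVP in the gas phase, unless something else is named, and a barrier is counted from the separated molecules. For this saddle point the calculation gives a barrier in electronic energy above the separated molecules at ωB97M-V/def2-TZVP//B3LYP-D3(BJ)/def2-SVP in the gas phase that comes to 16.5 kcal/mol. On the height, the blind forecast of 17.0 kcal/mol for the barrier in electronic energy above the separated molecules at ωB97M-V/def2-TZVP//B3LYP-D3(BJ)/def2-SVP in the gas phase lies 0.5 kcal/mol over the calculated value and counts as a hit. And the other side of the hill? The blind forecast of -37.0 kcal/mol for the reaction energy in electronic energy between the separate, relaxed molecules of the two sides at ωB97M-V/def2-TZVP//B3LYP-D3(BJ)/def2-SVP in the gas phase lies 10.2 kcal/mol over the calculated value.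

Is that the only barrier you can quote? Walk through the kinds of energy. To begin, going from electronic energy to electronic energy with zero-point energy at B3LYP-D3(BJ)/def2-SVP in the gas phase raises the barrier, counted from the separated molecules, by 1.7 kcal/mol. Next, going from electronic energy to enthalpy at B3LYP-D3(BJ)/def2-SVP in the gas phase raises the barrier, counted from the separated molecules, by 1.1 kcal/mol. The free energy of activation is the difference in free energy between the transition state and the starting molecules, the quantity that enters a rate expression. Quoted this way, the same saddle point has a barrier in free energy (harmonic, 1 atm) above the separated molecules at ωB97M-V/def2-TZVP//B3LYP-D3(BJ)/def2-SVP in the gas phase that comes to 31.5 kcal/mol. With the soft vibrations handled differently you get a barrier in free energy (low modes after Grimme, 1 atm) above the separated molecules at ωB97M-V/def2-TZVP//B3LYP-D3(BJ)/def2-SVP in the gas phase that comes to 32.2 kcal/mol. Change the standard state as well and you arrive at a barrier in free energy (low modes after Grimme, 1 M) above the separated molecules at ωB97M-V/def2-TZVP//B3LYP-D3(BJ)/def2-SVP in the gas phase that comes to 30.3 kcal/mol.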